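`O=[N+]([O-])c1ccc([C:3]2=[CH:5][C@H:11]3[O:8][C:6](=O)[C@:4]2(C(F)(F)F)[CH:10]=[CH:1]3)cc1>>O=[C:6]=[O:8].O=[N+]([O-])c1ccc(-[c:3]2[c:4](C(F)(F)F)[cH:10][cH:1][cH:11][cH:5]2)cc1`

`O=[N+]([O-])c1ccc([C:3]2=[CH:5][C@H:11]3[O:8][C:6](=O)[C@:4]2(Cl)[CH:10]=[CH:1]3)cc1>>O=[C:6]=[O:8].O=[N+]([O-])c1ccc(-[c:3]2[c:4](Cl)[cH:10][cH:1][cH:11][cH:5]2)cc1`

The two reactions drawn here belong to one class: read from left to right, each is a retro-Diels-Alder loss of carbon dioxide from the bicyclic adduct of a 2-pyrone and an alkyne.

One change separates the two structures: C4 carries a trifluoromethyl group in the trifluoromethyl member and a chlorine atom in the chloro member. Everything else in the drawings is identical, labels included, so one description does for both.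

Each reactant is a bridged bicyclic lactone with C4 and C11 as bridgeheads. Three bridges join them. One is C3 and C5, linked by a double bond, with a para-nitrophenyl group on C3 and a hydrogen on C5. Another is C10 and C1, also linked by a double bond. The third is the lactone bridge, C6 and O8, where C6 also holds the carbonyl oxygen.

Two bonds break, C4-C6 and C11-O8, and no bond forms as drawn. Note to self: the changed group stands directly on a reacting atom. C4 is the atom that loses its bond to C6. The changed group also stands next to C3, the carbon with the nitrophenyl ring.

Breaking those two bonds removes the whole lactone bridge: C6, O8 and the carbonyl oxygen leave as carbon dioxide, and O8-C6 rises to a double bond. The six carbons left behind, C3, C5, C11, C1, C10 and C4, make up a new benzene ring. Each member therefore gives carbon dioxide plus a biphenyl, with the changed group and the nitrophenyl ring on neighbouring ring carbons.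

A barrier means, for both members, the height above the reactant at its lowest located minimum; no structure is optimised anew for either level: the geometries are those of B3LYP-D3(BJ)/def2-SVP; no lower barrier is named where the two lie within 1.0 kcal/mol; the kind of energy and the medium stay the same throughout: electronic energy, in the gas phase.

The trifluoromethyl member comes to a barrier of 14.1 kcal/mol at B3LYP-D3(BJ)/def2-SVP, the chloro member to one of 13.0 kcal/mol; between the two lies a gap of 1.1 kcal/mol, the chloro member being the lower.

At B3LYP-D3(BJ)/def2-TZVP the barrier is 12.6 kcal/mol for the trifluoromethyl member and 11.5 kcal/mol for the chloro member; the chloro member's is the lower by 1.1 kcal/mol.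

With the change of level the trifluoromethyl member's barrier moves by -1.5 kcal/mol and the chloro member's by -1.5 kcal/mol: taken as the chloro member's barrier less the trifluoromethyl member's, the gap is -1.1 kcal/mol before the change and after, the same to the tenth.

Among 329 counted pairs that 247 reactions of the class form, a barrier's move has a median size of 1.6 kcal/mol, a gap's move one of 0.2 kcal/mol, and eight of ten gaps move by no more than 0.3 kcal/mol; of the 129 pairs with a called gap at B3LYP-D3(BJ)/def2-SVP the order is the same at B3LYP-D3(BJ)/def2-TZVP for 111, the other way round for none and too close to call for 18; the class's count takes in this pair too.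

If a further pair of this class is in question, the gap at B3LYP-D3(BJ)/def2-SVP carries over to B3LYP-D3(BJ)/def2-TZVP as it is, within 0.3 kcal/mol in eight cases of ten; a barrier by itself moves by 1.6 kcal/mol in the median, at least twice as far as a gap (0.2 kcal/mol); these numbers are on the change of level alone, not on how true either level is.

The gap of this pair moves by 0.0 kcal/mol, which lies within the 0.3 kcal/mol that covers eight cases of ten; the pair's order holds: the chloro member has the lower barrier at B3LYP-D3(BJ)/def2-SVP and at B3LYP-D3(BJ)/def2-TZVP.

How often such an estimate holds was counted on some computed cases of the class; for further cases it may hold less often.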